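Which bonds change in the step `Fc1ccccc1[C:1]1=[CH:5][CH2:3][S:2][CH:6]=[CH:7]1>>Fc1ccccc1/[C:1]([CH:5]=[CH2:3])=[CH:7]/[CH:6]=[S:2]`, and what does the calculation give for its barrier at two levels and for a next step of its class? S2-C3 breaks, C3-C5 rises to a double bond, S2-C6 rises to a double bond, and C1-C7 rises to a double bond. The step drawn here, read from left to right, is a six-electron ring opening of a 2H-thiopyran, in which the bond from sulfur to the saturated ring carbon breaks, to an open-chain thiocarbonyl compound with a cis middle double bond. The reactant is a six-membered ring running C1, C5, C3, S2, C6, C7, with double bonds at C5-C1 and C7-C6. C3 is a methylene carbon, and C5, C6 and C7 each carry one hydrogen. C1 carries a phenyl ring with fluorine ortho to the point of attachment. C5-C1 drops to a single bond, and C7-C6 drops to a single bond. In the product S2 is a terminal thiocarbonyl sulfur bound to C6 alone, C3 is a terminal methylene end on C5, and C1 bears the fluorophenyl ring, the vinyl arm and the double bond to C7.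

Barriers from the reactant at its lowest located minimum, in electronic energy, in the gas phase, on geometries optimised at B3LYP-D3(BJ)/def2-SVP. The barrier of this step: 23.3 kcal/mol at B3LYP/def2-SVP; 23.2 kcal/mol at B3LYP-D3(BJ)/def2-SVP; the move, -0.1 kcal/mol. For that change the class's median is +0.1 kcal/mol over 290 steps computed alike; eight of ten lie between -0.1 kcal/mol and +0.5 kcal/mol; this step lies at the lower edge of that span. A small median move, +0.1 kcal/mol: the allowance is what to mind; the barrier at B3LYP-D3(BJ)/def2-SVP of a next step computed alike is estimated by its barrier at B3LYP/def2-SVP with the class's median added, give or take 0.4 kcal/mol: of the steps counted, eight of ten or more bear that out. With nothing added this step's barriers at B3LYP/def2-SVP and at B3LYP-D3(BJ)/def2-SVP lie 0.1 kcal/mol apart; with the median added the sum reads 23.4 kcal/mol and misses by 0.2 kcal/mol: within the allowance; here the barrier at B3LYP/def2-SVP taken as it is lies nearer than the sum. This step belongs to the 290 steps counted. This step's barrier is better taken from ωB97M-V/def2-TZVP, which on the same geometries gives 31.4 kcal/mol.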